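In `[BH3-:4][NH3+:9]` boron B4 and nitrogen N9 are directly bonded: B4 bears a formal negative charge and three hydrogens, H4 among them, and N9 bears a formal positive charge and three hydrogens, H9 among them. In `Cc1cccc(/[CH:6]=[N:5]/C)c1` the imine carbon C6 bears one hydrogen and a benzene ring, which carries a methyl group meta to C6, while the imine nitrogen N5 bears a methyl group. The step as drawn is `[BH3-:4][NH3+:9].Cc1cccc(/[CH:6]=[N:5]/C)c1>>[BH2:4][NH2:9].Cc1cccc([CH2:6][NH:5]C)c1`. The step drawn here, read from left to right, is a transfer of two hydrogens from an amine borane to an imine. C6 and N5, the atoms that take up H4 and H9, are bonded to each other by a double bond. Two bonds break, H9-N9 at nitrogen and B4-H4 at boron. Two bonds form, H4-C6 at the imine carbon and H9-N5 at the imine nitrogen, and C6-N5 drops to a single bond. The amine `Cc1cccc([CH2:6][NH:5]C)c1` has a methylene carbon C6 and a nitrogen N5 that bears a hydrogen, and in `[BH2:4][NH2:9]` B4 and N9 each bear two hydrogens and no formal charge. The two barriers told here count from the separated molecules; in this class two molecules meet at the saddle point; all at B3LYP-D3(BJ)/def2-SVP, geometries and harmonic frequencies too, as ideal gases at 298.15 K and 1 atm each. A free energy of activation holds more than the electronic barrier: the changes in zero-point energy and thermal enthalpy, and the entropy change times minus the temperature. This step has an electronic barrier of 6.8 kcal/mol; in free energy it stands at 16.8 kcal/mol: a correction of +10.0 kcal/mol. Two molecules become one unit at the saddle point, so free motion turns into vibration: the entropy term alone comes to +12.7 kcal/mol. 84 steps counted for the class: a median correction of +10.3 kcal/mol, four in five between +9.1 kcal/mol and +11.7 kcal/mol; this step's correction lies inside that range. An estimate for a further step of the class: its electronic barrier and 10.3 kcal/mol on top, give or take 1.4 kcal/mol; at least four counted steps in five bear that out. Here: 17.1 kcal/mol by the sum, 16.8 kcal/mol by the calculation: 0.3 kcal/mol apart, inside the margin. On the same geometries the more reliable ωB97M-V/def2-TZVP gives this step an electronic barrier of 13.8 kcal/mol.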